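Good morning, everyone, and eyes on the board for today's step: `CC(C)[C:2]1=[CH:8][C@H:1](C)[N:3]=[N:4][CH2:7]1>>CC(C)[C:2](/[CH:8]=[CH:1]/C)=[CH2:7].[N:4]#[N:3]`.

The forecaster's opening thought went to the leaving dinitrogen: it should make the step strongly exothermic. Now read the ring with me. You have six ring atoms, in the order C1, N3, N4, C7, C2 and C8. C1 carries a methyl group, C2 carries the isopropyl group, and C7 is a methylene end. N3 and N4 share a double bond, and so do C2 and C8. The two bonds that break are C1-N3 and C7-N4, and N3 and N4 leave as dinitrogen.

The step drawn here, read from left to right, is a retro-Diels-Alder loss of dinitrogen from a 3,6-dihydropyridazine to a diene.

What might somebody say next, with only these drawings to go on? The forecaster reasoned that so exothermic a step should have an early transition state. It expected both breaking bonds to be stretched only in part at that point. The forecaster reasoned that the methyl group on C1 should help as C1-N3 lengthens. The methylene end at C7 would offer no such help. The forecaster expected C1-N3 to be the longer of the two and C7-N4 to trail it somewhat. The forecaster judged that a ring like this should lose nitrogen under mild heating. From that thought the forecaster guessed a figure for the barrier, and it guessed a length for each bond as well.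

Now you can turn to the calculation. How far do the two breaking bonds stretch? On the methyl-bearing side, the optimised structures have C1-N3 at 1.51 Å at the reactant end of the path and C1-N3 at 1.86 Å at the transition state.

The forecast of 2.25 Å for C1-N3 is 0.39 Å longer than the calculated value.

On the methylene side, you find C7-N4 at 1.50 Å at the reactant end of the path and C7-N4 at 1.81 Å at the transition state.

The forecast of 2.05 Å for C7-N4 is 0.24 Å longer than the calculated value.

Set the pair side by side: C1-N3 at the transition state, 1.86 Å, is longer than C7-N4, 1.81 Å.

Now turn to the electrons: bond orders are Wiberg bond orders in the IAO basis and charges are IAO charges, at B3LYP-D3(BJ)/def2-SVP. The breaking bonds show C1-N3 with a bond order of 0.56 at the transition state and C7-N4 with a bond order of 0.61. The ring carbons offer C1-C8 with a bond order of 1.27, C2-C7 with a bond order of 1.25 and C8-C2 with a bond order of 1.55. In the leaving unit you see N4-N3 with a bond order of 2.34.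

What about the charges on the atoms involved? The calculation places -0.10 e on N4 at the reactant end of the path and -0.07 e on N4 at the transition state. Its partner in the leaving unit has -0.11 e on N3 at the reactant end of the path and -0.09 e on N3 at the transition state. On the carbon ends you read -0.04 e on C1 at the reactant end of the path and -0.05 e on C1 at the transition state. The methylene end has -0.19 e on C7 at the reactant end of the path and -0.22 e on C7 at the transition state.

How far has each breaking bond come? C1-N3 has made 40% of its change in bond order, and C7-N4 has made 37% of its change in bond order. On average the two breaking bonds stand at 38% of their change in bond order.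

The blind forecast that the transition state would be early holds: this is an early transition state.

And how does the event unfold? The path runs in one stage, and along the path C1-N3 and C7-N4 change together. At the transition state, C1-N3 and C7-N4 are about equally far along.

Now for the energies: what follows is electronic energy at ωB97M-V/def2-TZVP on geometries from B3LYP-D3(BJ)/def2-SVP in the gas phase wherever nothing else is named, with each barrier counted from the minimum at the reactant end of the path. Across the whole step the calculation gives a -34.8 kcal/mol reaction energy in electronic energy between the minima at the two ends of the path at ωB97M-V/def2-TZVP//B3LYP-D3(BJ)/def2-SVP in the gas phase.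

And how high is the climb itself? The barrier in electronic energy above the minimum at the reactant end of the path in the gas phase, always with the saddle point and the minima on both sides as optimised at B3LYP-D3(BJ)/def2-SVP, comes to 9.5 kcal/mol at B3LYP-D3(BJ)/def2-SVP, 11.9 kcal/mol at M06-2X/6-311+G(d,p), 15.2 kcal/mol at ωB97X-D/def2-SVP, 13.7 kcal/mol at ωB97X-D/def2-TZVP and 13.0 kcal/mol at ωB97M-V/def2-TZVP.

The blind forecast of 29.0 kcal/mol for the barrier in electronic energy above the minimum at the reactant end of the path at ωB97M-V/def2-TZVP//B3LYP-D3(BJ)/def2-SVP in the gas phase lies 16.0 kcal/mol over the calculated value.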